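`N/[C:4]([C:3](=[O:2])[NH2:8])=[CH:5]/O`

Student: If a paper quotes a barrier for this amide shift, how far does that number move when the level of theory changes?

Tutor: Begin with the ring of atoms in which the bonds change. At the saddle point the reacting atoms N8, C3, C4 and C5 form a ring of four. Here is the whole step with its labels: `N/[C:4]([C:3](=[O:2])[NH2:8])=[CH:5]/O>>N[C:4](=[C:3]=[O:2])[C@@H:5](O)[NH2:8]`. In the reactant `N/[C:4]([C:3](=[O:2])[NH2:8])=[CH:5]/O` the amide nitrogen N8 sits on the carbonyl carbon C3, and C3 is joined to C4, which holds a double bond to C5. C5 carries a hydroxyl group and one hydrogen; C4 carries an amino group. In the product `N[C:4](=[C:3]=[O:2])[C@@H:5](O)[NH2:8]` N8 has moved along the chain. The bond C3-N8 breaks and the bond N8-C5 forms. The bond C4-C5 drops to a single bond, and C3-C4 rises to a double bond. That leaves C3 doubly bonded to C4 on one side and to O2 on the other, while C5 now bears four different neighbours.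

So the structures tell us what has to happen. They leave open how high the saddle point lies, what the step costs from end to end, and how much either answer depends on the functional and the basis set. For that we need a convention: what follows is electronic energy at B3LYP-D3(BJ)/def2-SVP in the gas phase wherever nothing else is named, with each barrier counted from the minimum at the reactant end of the path. The saddle point and the minima on both sides were optimised at that level, and the other levels are single points on those geometries.

How high is the climb at the geometry's own level? The calculation gives a barrier of 60.4 kcal/mol in electronic energy above the minimum at the reactant end of the path at B3LYP-D3(BJ)/def2-SVP in the gas phase. Between the two ends it gives a reaction energy of 32.2 kcal/mol in electronic energy between the minima at the two ends of the path at B3LYP-D3(BJ)/def2-SVP in the gas phase.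

Now take the same functional and basis set, leaving the dispersion term away. The calculation gives a barrier of 60.3 kcal/mol in electronic energy above the minimum at the reactant end of the path at B3LYP/def2-SVP//B3LYP-D3(BJ)/def2-SVP in the gas phase, and going from B3LYP-D3(BJ)/def2-SVP to B3LYP/def2-SVP//B3LYP-D3(BJ)/def2-SVP, in electronic energy in the gas phase, moves the barrier, counted from the minimum at the reactant end of the path, by 0.1 kcal/mol, which counts as about the same. For the two ends it gives a reaction energy of 32.0 kcal/mol in electronic energy between the minima at the two ends of the path at B3LYP/def2-SVP//B3LYP-D3(BJ)/def2-SVP in the gas phase.

Next comes another functional with another basis set. Here the calculation gives a barrier of 61.6 kcal/mol in electronic energy above the minimum at the reactant end of the path at M06-2X/def2-TZVP//B3LYP-D3(BJ)/def2-SVP in the gas phase. Against the geometry's own level, going from B3LYP-D3(BJ)/def2-SVP to M06-2X/def2-TZVP//B3LYP-D3(BJ)/def2-SVP, in electronic energy in the gas phase, raises the barrier, counted from the minimum at the reactant end of the path, by 1.2 kcal/mol. Between the ends the calculation finds a reaction energy of 28.2 kcal/mol in electronic energy between the minima at the two ends of the path at M06-2X/def2-TZVP//B3LYP-D3(BJ)/def2-SVP in the gas phase.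

One functional remains, in that same basis set. For the ends of the path the calculation gives a reaction energy of 27.9 kcal/mol in electronic energy between the minima at the two ends of the path at ωB97M-V/def2-TZVP//B3LYP-D3(BJ)/def2-SVP in the gas phase. For the climb it gives a barrier of 59.6 kcal/mol in electronic energy above the minimum at the reactant end of the path at ωB97M-V/def2-TZVP//B3LYP-D3(BJ)/def2-SVP in the gas phase, and going from B3LYP-D3(BJ)/def2-SVP to ωB97M-V/def2-TZVP//B3LYP-D3(BJ)/def2-SVP, in electronic energy in the gas phase, moves the barrier, counted from the minimum at the reactant end of the path, by 0.8 kcal/mol, which counts as about the same.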